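Let's walk through this case together, and start with what the forecaster could see. It had the structures, the bonds that change, the level and the medium. It had no number from the calculation, and neither do you yet. Here is the step as drawn: `COC[N:9]=[N+:4]=[N-:6].COC(=O)O[CH:2]=[C:5](C)C>>COC[N:9]1[N:4]=[N:6][C:5](C)(C)[C@@H:2]1OC(=O)OC`. The step drawn here, read from left to right, is a 1,3-dipolar cycloaddition of an azide to an alkene. Partner A is `COC[N:9]=[N+:4]=[N-:6]`, which bears N4, N6 and N9, and partner B is `COC(=O)O[CH:2]=[C:5](C)C`, which bears C2 and C5.

Now read the drawing. C2 carries the carbonate oxygen, and C5 carries the two methyl groups. N9 carries the methoxymethyl group. Two bonds must form, N9-C2 and N6-C5, and these close a ring of five atoms.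

What can you reason from there? The forecaster reasoned that the carbonate oxygen on C2 would donate into the alkene and make C5 the nucleophilic end. It reasoned that N6 would be the most electrophilic end of the azide. The forecaster expected the N6-C5 distance at the transition state to be shorter than the N9-C2 distance. It thought the two methyl groups on C5 would weaken the donor effect somewhat and keep that difference moderate.

And the barrier? The forecaster thought alkyl azides would be sluggish dipoles. The forecaster judged the carbonate oxygen to be only a modest donor. It expected the disubstituted carbon to add to the cost, and it expected the match between the two ends to give some stabilization back. The forecaster pictured both new bonds still long and the azide already substantially distorted, and it concluded that the transition state would be central.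

Now let's open the calculation. What does the path look like overall? The path runs in one stage.

Take the contact at C2. The optimised structure has N9-C2 at 2.18 Å at the transition state; the forecast of 2.40 Å for N9-C2 turned out 0.22 Å too long.

And the contact at C5? The computed structure holds N6-C5 at 2.09 Å. The forecast of 2.05 Å for N6-C5 turned out 0.04 Å too short, which counts as a hit. For scale, the closed ring has N9-C2 at 1.43 Å at the product end of the path and N6-C5 at 1.49 Å.

How far have the bonds come? Bond orders are Wiberg bond orders in the IAO basis, at B3LYP-D3(BJ)/def2-SVP. The two new bonds show a bond order of 0.31 for N9-C2 at the transition state and a bond order of 0.37 for N6-C5. Beside them the calculation has a bond order of 1.41 for N9-N4, a bond order of 1.44 for C2-C5 and a bond order of 2.06 for N4-N6. N9-C2 has made 30% of its change in bond order, and N6-C5 has made 39% of its change in bond order. On average the two forming bonds stand at 34% of their change in bond order. The blind forecast that the transition state would be central does not hold: the saddle point is early.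

That leaves the energies. The level is ωB97M-V/def2-TZVP//B3LYP-D3(BJ)/def2-SVP in the gas phase, the energies are given in electronic energy and a barrier is counted from the separated molecules, unless something else is named. Across the whole step you get a reaction energy that comes to -39.3 kcal/mol between the separate, relaxed molecules of the two sides, in electronic energy at ωB97M-V/def2-TZVP//B3LYP-D3(BJ)/def2-SVP in the gas phase.

What does it cost to reach the saddle point? The 23.8 kcal/mol of electronic energy to distort partner A, the 10.3 kcal/mol of electronic energy to distort partner B and the electronic interaction energy of -21.6 kcal/mol between them add up to the barrier of 12.5 kcal/mol in electronic energy above the separated molecules at B3LYP-D3(BJ)/def2-SVP in the gas phase.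

And the frontier orbitals? The gap from the HOMO of partner A to the LUMO of partner B at B3LYP-D3(BJ)/def2-SVP, 7.6 eV, is larger than the gap from the HOMO of partner B to the LUMO of partner A at B3LYP-D3(BJ)/def2-SVP, 5.5 eV.

Now for the height of the climb itself: the calculation gives a barrier of 19.7 kcal/mol above the separated molecules, in electronic energy at ωB97M-V/def2-TZVP//B3LYP-D3(BJ)/def2-SVP in the gas phase. The blind forecast of 23.0 kcal/mol for the barrier in electronic energy above the separated molecules at ωB97M-V/def2-TZVP//B3LYP-D3(BJ)/def2-SVP in the gas phase turned out 3.3 kcal/mol too high.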